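`CO[c:5]1o[cH:3][cH:2][cH:4]1.c1csc([CH:6]=[O:1])c1`

Six atoms make up the ring in which the bonds change: O1 and C6 of the aldehyde, and C3, C2, C4 and C5 of the furan. The furan is `CO[c:5]1o[cH:3][cH:2][cH:4]1`, with its methoxy group on C5. The aldehyde is `c1csc([CH:6]=[O:1])c1`, with the thiophene ring on C6. The product is the bicyclic compound `CO[C@@:5]12O[C@@H:3]([CH:2]=[CH:4]1)[C@@H:6](c1cccs1)[O:1]2`.

Reading the drawings, two new bonds appear. C3-C6 forms between the unsubstituted carbon next to the furan oxygen and the aldehyde carbon. C5-O1 forms between the carbon that bears the methoxy group and the aldehyde oxygen. Inside the old furan, C3-C2 drops to a single bond and C4-C5 drops to a single bond, while C2-C4 rises to a double bond. The carbonyl bond C6-O1 drops to a single bond. In the calculation the saddle point has the endo shape.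

How high is the climb to that saddle point? From which starting point is it counted? And what do other levels of theory say for the very same geometries?

An energy means nothing until its terms are fixed. For what comes next, the level is ωB97M-V/def2-TZVP//B3LYP-D3(BJ)/def2-SVP in the gas phase and the energies are given in electronic energy, unless something else is named; a barrier is counted from the separated molecules.

On those terms the furan and the aldehyde face a 16.7 kcal/mol barrier in electronic energy above the separated molecules at ωB97M-V/def2-TZVP//B3LYP-D3(BJ)/def2-SVP in the gas phase.

There is a second place to start counting. Taken from there, the same saddle point stands as a 20.9 kcal/mol barrier in electronic energy above the complex of the two partners at ωB97M-V/def2-TZVP//B3LYP-D3(BJ)/def2-SVP in the gas phase.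

How far apart do the two starting points lie at the level used for the geometries? The computed result is that counted from the complex of the two partners the barrier in electronic energy at B3LYP-D3(BJ)/def2-SVP in the gas phase is 7.5 kcal/mol higher than counted from the separated molecules. One caution: in a basis of this size each partner borrows the other's basis functions once the two are close, which lowers the complex and the transition state by a few kcal/mol against the separated molecules (basis-set superposition).

Now the level of theory, with the structures left untouched. Side by side, on the geometries optimised at B3LYP-D3(BJ)/def2-SVP, the saddle point's and those of the minima on both sides, the barrier in electronic energy above the separated molecules in the gas phase comes to 15.8 kcal/mol at B3LYP-D3(BJ)/def2-SVP, 16.7 kcal/mol at M06-2X/6-311+G(d,p), 15.1 kcal/mol at M06-2X/6-31G(d), 20.5 kcal/mol at ωB97X-D/def2-TZVP and 16.7 kcal/mol at ωB97M-V/def2-TZVP.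

Each of these can be set against the geometry's own level. For the first functional with its triple-zeta basis, in electronic energy in the gas phase, the change from B3LYP-D3(BJ)/def2-SVP to M06-2X/6-311+G(d,p)//B3LYP-D3(BJ)/def2-SVP moves the barrier, counted from the separated molecules, by 0.9 kcal/mol, which counts as about the same. With the double-zeta basis, in electronic energy in the gas phase, the change from B3LYP-D3(BJ)/def2-SVP to M06-2X/6-31G(d)//B3LYP-D3(BJ)/def2-SVP moves the barrier, counted from the separated molecules, by 0.7 kcal/mol, which counts as about the same. For the remaining functional that has such a comparison, in electronic energy in the gas phase, the change from B3LYP-D3(BJ)/def2-SVP to ωB97X-D/def2-TZVP//B3LYP-D3(BJ)/def2-SVP raises the barrier, counted from the separated molecules, by 4.7 kcal/mol.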